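`COC/[N:9]=[C:4](C)/[CH:5]=[C:7](/C)[O:2][C:3](C)=O`

Bonds to track: N9-C3 has to form and O2-C3 has to break, in `COC/[N:9]=[C:4](C)/[CH:5]=[C:7](/C)[O:2][C:3](C)=O>>COC[N:9](/[C:4](C)=[CH:5]\[C:7](C)=[O:2])[C:3](C)=O`. As drawn, from left to right, this step is a 1,5-shift of an acyl group from oxygen to nitrogen.

Reactant: an open chain running N9, C4, C5, C7, O2, with the acetyl group on its oxygen end. N9 is an imine nitrogen, double-bonded to C4, and it carries a methoxymethyl group. C4 bears a methyl group and has a single bond to C5. C5 has one hydrogen and a double bond to C7. C7 bears a methyl group and O2, which makes this end an enol acetate: O2 is the ester oxygen, and C3 is the ester carbonyl carbon, with its own methyl group and its carbonyl oxygen.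

Product: an amide at N9 and a methyl ketone at C7, linked through an alkene. N9 has three carbon neighbours: the methylene carbon of the methoxymethyl group, C3 and C4. C3 is now an amide carbonyl carbon. N9-C4 drops to a single bond, and C4-C5 rises to a double bond. C5-C7 drops to a single bond, and C7-O2 rises to a double bond, with O2 as the ketone oxygen.

A reaction energy is the difference between the reactant and the product, each at its lowest located minimum; electronic energies in the gas phase are used throughout; both levels are run on one set of geometries, from B3LYP-D3(BJ)/def2-SVP. From B3LYP/def2-SVP to B3LYP-D3(BJ)/def2-SVP this step's reaction energy goes from -12.3 kcal/mol to -14.1 kcal/mol; that is a shift of -1.8 kcal/mol. Within the class, over 156 counted steps, the shift has a median of -2.9 kcal/mol, eight of ten from -5.6 kcal/mol to -1.0 kcal/mol; this step, one of those counted, lies inside that span. On a further step of the class, its reaction energy at B3LYP/def2-SVP less 2.9 kcal/mol stands for the one at B3LYP-D3(BJ)/def2-SVP, usually to within 2.7 kcal/mol, as far as that span reaches from the median; it is the shift's spread that the margin measures: how near either level comes to the true value is another matter. Worked on this step, -12.3 kcal/mol less 2.9 kcal/mol makes -15.2 kcal/mol, where B3LYP-D3(BJ)/def2-SVP gives -14.1 kcal/mol; 1.1 kcal/mol apart, inside the margin.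

How often such an estimate holds was counted on some computed cases of the class; for further cases it may hold less often.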